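`CN(C)C(=O)[CH-:7][S@+:3](C)[CH2:9][CH:4]=[CH2:8]>>CN(C)C(=O)[C@H:7]([CH2:8][CH:4]=[CH2:9])[S:3]C`

`C[S@+:3]([CH2:9][CH:4]=[CH2:8])[CH-:7]c1ccc([N+](=O)[O-])cc1>>C[S:3][C@H:7](c1ccc([N+](=O)[O-])cc1)[CH2:8][CH:4]=[CH2:9]`

Each of the two reactions drawn here, read from left to right, is a [2,3]-sigmatropic rearrangement of an allylic sulfonium or ammonium ylide.

What stays the same in both: a sulfur, S3, with a formal positive charge, carrying a methyl group, an allyl chain and the carbon C7, which has a formal negative charge and one hydrogen. The allyl chain runs from C9 through C4 to C8: C9 is the methylene bound to S3, C4 the middle carbon, and C8 the terminal methylene, double-bonded to C4.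

Bond changes, identical for the two members: C8-C7 forms and C9-S3 breaks. In the same step, C8-C4 drops to a single bond and C4-C9 rises to a double bond.

The one group that differs sits on C7, directly on an atom of the new bond. In the dimethylcarbamoyl member, C7 bears a carbonyl carbon that carries a dimethylamino group. In the 4-nitrophenyl member, C7 bears a benzene ring, and the nitro group stands further off, para to the ring carbon bound to C7.

Products: S3 is now a neutral sulfide sulfur holding the methyl group and C7. C7 is a stereocentre with four single bonds, to hydrogen, S3, C8 and the varied group. The chain from C8 through C4 ends at C9, now the terminal methylene of an alkene.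

The zero of both barriers is the reactant at its lowest located minimum; every barrier below is an electronic energy at B3LYP-D3(BJ)/def2-SVP; each structure is the one optimised in the gas phase, with the solvent model added by a single-point calculation; gaps of 1.0 kcal/mol or less are left uncalled.

The dimethylcarbamoyl member's barrier stands at 7.4 kcal/mol and the 4-nitrophenyl member's at 1.2 kcal/mol in the gas phase; between the two lies a gap of 6.2 kcal/mol, the 4-nitrophenyl member being the lower.

In a conductor-like polarizable continuum model of acetonitrile one finds a barrier of 5.9 kcal/mol for the dimethylcarbamoyl member and of 3.5 kcal/mol for the 4-nitrophenyl member, a gap of 2.4 kcal/mol with the 4-nitrophenyl member as the lower.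

The dimethylcarbamoyl member's barrier moves by -1.5 kcal/mol from the gas phase to the conductor-like model of acetonitrile, the 4-nitrophenyl member's by +2.3 kcal/mol; the gap between the two, counted as the 4-nitrophenyl member's barrier less the dimethylcarbamoyl member's, changes from -6.2 kcal/mol to -2.4 kcal/mol, by 3.8 kcal/mol.

Among 30 counted pairs that 38 reactions of the class form, a single barrier moves by a median of 0.9 kcal/mol, the gap of a pair by a median of 0.8 kcal/mol, signs left aside; eight of ten gaps stay within 1.8 kcal/mol; where the gap is called in the gas phase, in 15 pairs, the order holds in the conductor-like model of acetonitrile in 10, turns in none and is too close to call in 5; this pair is among those counted.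

If a further pair of this class is in question, the gap in the gas phase carries over to the conductor-like model of acetonitrile as it is, within 1.8 kcal/mol in eight cases of ten; a single barrier moves further, though by less than twice as much: 0.9 kcal/mol in the median against 0.8 kcal/mol; these numbers are on the change of medium alone, not on how true the continuum model is.

This pair's own move of the gap, 3.8 kcal/mol, lies beyond the 1.8 kcal/mol that covers eight cases of ten; the order of the two holds, with the 4-nitrophenyl member the lower in the gas phase as in the conductor-like model of acetonitrile.

How often such an estimate holds was counted on some computed cases of the class; for further cases it may hold less often.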